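The two partners are drawn as `c1csc([C:5]#[N+:9][O-:1])c1` and `C[C:2](Cl)=[CH2:4]`. In the first, C5 carries a thiophene ring and is triply bonded to N9, which bears a formal positive charge and is joined to O1, the atom with the formal negative charge. In the second, C2 carries both a methyl group and a chlorine atom and is doubly bonded to C4, a methylene end. The product is drawn as `C[C@@:2]1(Cl)[O:1][N:9]=[C:5](c2cccs2)[CH2:4]1`. Its five-membered ring holds O1, C2, C4, C5 and N9, with the thiophene ring still on C5 and the methyl group and chlorine atom still on C2. As drawn, from left to right, this step is a 1,3-dipolar cycloaddition of a nitrile oxide to an alkene.

Reading the two sides against each other, two bonds form, C5-C4 and O1-C2. C4-C2 drops to a single bond, and C5-N9 is drawn as a double bond on the product side.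

The saddle point and the minima on both sides were optimised at B3LYP-D3(BJ)/def2-SVP. At the saddle point the reacting atoms form a ring of five atoms. The levels M06-2X/6-311+G(d,p) and ωB97X-D/6-311+G(d,p) are single points on those geometries. What does going to each of these levels do to the barrier of this step? How high is the barrier at each level? And what reaction energy belongs to each?

The setting, unless another is named: electronic energy, B3LYP-D3(BJ)/def2-SVP, the gas phase, with a barrier measured from the separated molecules.

The shifts come ahead of the barriers themselves, and the single points are taken in the order just named. For the first of them, set against B3LYP-D3(BJ)/def2-SVP, M06-2X/6-311+G(d,p)//B3LYP-D3(BJ)/def2-SVP raises the barrier, counted from the separated molecules, by 4.9 kcal/mol; both barriers are in electronic energy in the gas phase. For the remaining level, set against B3LYP-D3(BJ)/def2-SVP, ωB97X-D/6-311+G(d,p)//B3LYP-D3(BJ)/def2-SVP raises the barrier, counted from the separated molecules, by 4.9 kcal/mol; both barriers are in electronic energy in the gas phase.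

Now the barriers themselves. For the optimisation level the calculation finds a barrier that comes to 10.2 kcal/mol above the separated molecules, in electronic energy at B3LYP-D3(BJ)/def2-SVP in the gas phase. The first single point gives a barrier that comes to 15.1 kcal/mol above the separated molecules, in electronic energy at M06-2X/6-311+G(d,p)//B3LYP-D3(BJ)/def2-SVP in the gas phase. Next comes a barrier that comes to 15.1 kcal/mol above the separated molecules, in electronic energy at ωB97X-D/6-311+G(d,p)//B3LYP-D3(BJ)/def2-SVP in the gas phase.

The reaction energies remain, for the whole passage from the two partners to the ring as drawn. The optimisation level itself yields a -47.1 kcal/mol reaction energy between the separate, relaxed molecules of the two sides, in electronic energy at B3LYP-D3(BJ)/def2-SVP in the gas phase. The first single point puts beside it a -53.3 kcal/mol reaction energy between the separate, relaxed molecules of the two sides, in electronic energy at M06-2X/6-311+G(d,p)//B3LYP-D3(BJ)/def2-SVP in the gas phase. The second single point completes the set with a -51.4 kcal/mol reaction energy between the separate, relaxed molecules of the two sides, in electronic energy at ωB97X-D/6-311+G(d,p)//B3LYP-D3(BJ)/def2-SVP in the gas phase.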